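Which bonds have to be made and broken, and between which labelled atoms, in `F[C:8][F:7].COC(=O)OC(C)(C)[C:1]#[CH:2]>>COC(=O)OC(C)(C)[C:1]1=[CH:2][C@@:8]1(F)[F:7]`?

As drawn, from left to right, this step is an addition of a singlet carbene to an alkyne (a cyclopropene forms).

Two bonds form: C8-C2 and C8-C1. Both join C8 of the carbene to a carbon of the alkyne. No bond of the drawing breaks. C2-C1, a triple bond in the alkyne, is drawn as a double bond in the product.

What does each partner bring to these bonds? The carbene is difluorocarbene: a neutral carbon, C8, with two bonds, one to F7 and one to a second fluorine, and nothing else attached. The alkyne is terminal, with one hydrogen on C2. C1 carries a carbon that holds two methyl groups and an oxygen. That oxygen belongs to a methyl carbonate group, whose carbonyl carbon also bears a methoxy oxygen.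

What does the product look like? The atoms C1, C2 and C8 make up a three-membered ring. C8 has four single bonds, two within the ring and two to fluorine, F7 among them.

Barriers are told in electronic energy, at B3LYP-D3(BJ)/def2-SVP; as its zero a barrier has the separated molecules; the geometries are those optimised in the gas phase, and a solvent model enters by single-point energies on them. The barrier of this step is 3.6 kcal/mol in the gas phase, 4.4 kcal/mol in a conductor-like polarizable continuum model of toluene; that makes a shift of +0.8 kcal/mol. Taking the 101 counted steps of the class together, the median shift of the barrier is +0.7 kcal/mol; eight of ten lie between +0.5 kcal/mol and +1.0 kcal/mol; this step, itself counted, lies within that span. When a further step of the class is taken up, its barrier in the gas phase plus 0.7 kcal/mol stands for the one in the conductor-like model of toluene, plus or minus 0.3 kcal/mol, the span's greatest distance from the median; the margin takes up the spread of the shift: how near a continuum model comes to a real solvent is another matter. For the step at hand, 3.6 kcal/mol plus 0.7 kcal/mol gives 4.3 kcal/mol; computed in the conductor-like model of toluene, the barrier is 4.4 kcal/mol; the gap, 0.1 kcal/mol, lies inside the margin; the barrier in the gas phase, left as it is, lies 0.8 kcal/mol from the value computed in the conductor-like model of toluene. On the same geometries the more reliable ωB97M-V/def2-TZVP gives this step a gas-phase barrier of 11.3 kcal/mol.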